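Start with what you can read off the drawing, the groups on and next to the reacting atoms: `COC(OC)[C:3]([C-:7](C(F)(F)F)[N+:8](C)=[CH2:4])=[O:2]>>COC(OC)[C:3]1=[C:7](C(F)(F)F)[N:8](C)[CH2:4][O:2]1`. The step drawn here, read from left to right, is a ring closure of an acyl azomethine ylide to a 4-oxazoline.

What sits on C7 in the reactant? A trifluoromethyl group, and C7 carries the formal negative charge. It has two further neighbours, N8 and the carbonyl carbon C3. N8 bears a methyl group and the formal positive charge, and it is double-bonded to C4, a methylene end with two hydrogens. C3 bears a dimethoxymethyl group, and its carbonyl oxygen is O2. What is O2 bonded to in the reactant? To C3 alone.

Which two atoms join, then? O2 and C4: the new bond C4-O2 forms. What happens to the bonds around it? C3-O2 drops to a single bond. N8-C4 drops to a single bond. C7-C3 rises to a double bond. Where have the formal charges gone in the product? You will find none there, on C7 or on N8. And what does the new bond make of the chain? The ring of the product holds five atoms, O2, C3, C7, N8 and C4, and C4 stands in it between N8 and O2.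

The zero of every barrier is the reactant at its lowest located minimum; a solvent model enters by single points alone, on the geometries optimised in the gas phase; the barriers told here are electronic energies, all at B3LYP-D3(BJ)/def2-SVP. For this step a barrier of 5.2 kcal/mol in the gas phase stands beside one of 5.7 kcal/mol in a conductor-like polarizable continuum model of toluene; the shift with the change of medium is +0.5 kcal/mol. Among the steps counted for the class, 55 in all, this change of medium moves the barrier by +0.6 kcal/mol in the median; +0.2 kcal/mol to +1.0 kcal/mol covers eight of ten steps; this step is one of the counted; it lies within that span. Turning to a further step of this class, add 0.6 kcal/mol to the value in the gas phase, and the result estimates that step's barrier in the conductor-like model of toluene; that estimate has a margin of 0.4 kcal/mol, the span's greatest distance from the median; the margin is as wide as the shift scatters in the class and says nothing of a model's accuracy; at 0.4 kcal/mol the margin is over half of the median's 0.6 kcal/mol: the rule says which way the barrier shifts rather than how far. On the present step 5.2 kcal/mol plus 0.6 kcal/mol comes out at 5.8 kcal/mol; the calculation in the conductor-like model of toluene gives 5.7 kcal/mol, and that leaves 0.1 kcal/mol, inside the margin; the barrier in the gas phase, left as it is, lies 0.5 kcal/mol from the value computed in the conductor-like model of toluene.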